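Which groups sit on the reacting atoms? The step is drawn as `C[C:1]1=[N+:8]([O-:4])CCC1.C[N:9]=[CH2:6]>>C[C@:1]12CCC[N:8]1[O:4][N:9](C)[CH2:6]2`.

The step drawn here, read from left to right, is a 1,3-dipolar cycloaddition of a nitrone to an imine. This way round is one of two ways in which these two partners could add; calculation alone does not settle which way such partners take in an experiment.

What does the nitrone bring? Its five-membered ring consists of C1, N8 and three methylene groups. C1 carries a methyl group and is double-bonded to N8. N8 bears O4, and as drawn N8 has a formal positive charge and O4 a formal negative charge.

What does the imine bring? C6 is a methylene end, double-bonded to N9, and N9 carries a methyl group.

Which bonds change? C1-C6 forms and O4-N9 forms. C1-N8 drops to a single bond, and C6-N9 drops to a single bond.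

What does the product look like? C1, N8, O4, N9 and C6 make up a new five-membered ring, which shares the C1-N8 bond with the ring of the nitrone. C1 is now bonded to its methyl group, a ring methylene group, C6 and N8. The product carries no formal charges.

The structures are the gas-phase ones throughout, and a solvent model is laid on them in single-point calculations; every barrier is taken from the separated molecules; the barriers told here are electronic energies, all at B3LYP-D3(BJ)/def2-SVP. The path computed for this step runs through the endo saddle point, though the exo one is lower in energy. For this step a barrier of 23.1 kcal/mol in a conductor-like polarizable continuum model of acetonitrile stands beside one of 22.0 kcal/mol in the SMD (solvation model based on density) continuum model of acetonitrile, and the shift is -1.1 kcal/mol. Taking the 65 counted steps of the class together, the median of the shifts is -1.1 kcal/mol, and -1.7 kcal/mol to -0.6 kcal/mol is the span of eight in ten; this step does not belong to those counted and lies within that span; most steps with a note of their own were left out of such counts, and so was this one. When a further step of the class is taken up, the barrier in the conductor-like model of acetonitrile less 1.1 kcal/mol serves as the estimate of the one in the SMD model of acetonitrile, in most cases within 0.6 kcal/mol, the span's greatest distance from the median; the margin takes up the spread of the shift: how near a continuum model comes to a real solvent is another matter; more than half of the median shift is margin here (0.6 kcal/mol of 1.1 kcal/mol): the direction carries to a further step, the size much less so. For the step at hand, 23.1 kcal/mol less 1.1 kcal/mol gives 22.0 kcal/mol, the very value computed in the SMD model of acetonitrile, to the tenth; with nothing taken off the gap would be 1.1 kcal/mol.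

How often such an estimate holds was counted on some computed cases of the class; for further cases it may hold less often.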